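`CC(C)(C)OC[C:1](C)=[O+:7][BH3-:8]`

C1 carries a methyl group, a tert-butoxymethyl group and a double bond to O7, and O7 in turn carries B8, which holds H8 and two further hydrogens: `CC(C)(C)OC[C:1](C)=[O+:7][BH3-:8]>>CC(C)(C)OC[C@H:1](C)[O:7][BH2:8]`. O7 bears a formal positive charge and B8 a formal negative one. The step drawn here, read from left to right, is a hydride shift from boron to carbon in the Lewis adduct of a borane and a carbonyl compound. As drawn, H8-C1 forms, B8-H8 breaks and C1-O7 drops to a single bond.

From the structures, H8 on the formally negative B8 should be a strongly nucleophilic hydride. Oxygen-activated C1 should accept it easily. The forecaster argued that closing B8, O7, C1 and H8 into a cycle would cost energy. The forecaster reasoned that the driving force would offset that cost. The forecaster expected the step to run clearly downhill. It reasoned that no solvent would stabilize the separated formal charges of the reactant. It thought that the product would gain a very strong B8-O7 single bond and a new H8-C1 bond. The B8-H8 bond and the pi component of the carbonyl would be the price.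

For the energies, barriers are counted from the reactant at its lowest located minimum; unless something else is named they are given in electronic energy, in the gas phase, at ωB97M-V/def2-TZVP//B3LYP-D3(BJ)/def2-SVP. Bare electronic energy is the first kind to look at, and for it the calculation finds a barrier of 15.5 kcal/mol in electronic energy above the reactant at its lowest located minimum at ωB97M-V/def2-TZVP//B3LYP-D3(BJ)/def2-SVP in the gas phase. The blind forecast of 14.0 kcal/mol for the barrier in electronic energy above the reactant at its lowest located minimum at ωB97M-V/def2-TZVP//B3LYP-D3(BJ)/def2-SVP in the gas phase came out 1.5 kcal/mol too low, which counts as a hit. The first correction yields a barrier of 14.4 kcal/mol in electronic energy with zero-point energy above the reactant at its lowest located minimum at ωB97M-V/def2-TZVP//B3LYP-D3(BJ)/def2-SVP in the gas phase. The enthalpy of activation is the enthalpy of the saddle point minus that of the reactant, the electronic energy with zero-point and thermal terms included. Next comes a barrier of 14.3 kcal/mol in enthalpy above the reactant at its lowest located minimum at ωB97M-V/def2-TZVP//B3LYP-D3(BJ)/def2-SVP in the gas phase. The step then shows a barrier of 14.6 kcal/mol in free energy (harmonic, 1 atm) above the reactant at its lowest located minimum at ωB97M-V/def2-TZVP//B3LYP-D3(BJ)/def2-SVP in the gas phase. Going from electronic energy to free energy (harmonic, 1 atm) at B3LYP-D3(BJ)/def2-SVP in the gas phase moves the barrier, counted from the reactant at its lowest located minimum, by 0.9 kcal/mol, which counts as about the same. The treatment of the low modes brings a barrier of 14.6 kcal/mol in free energy (low modes after Grimme, 1 atm) above the reactant at its lowest located minimum at ωB97M-V/def2-TZVP//B3LYP-D3(BJ)/def2-SVP in the gas phase. The standard state enters with a barrier of 14.6 kcal/mol in free energy (harmonic, 1 M) above the reactant at its lowest located minimum at ωB97M-V/def2-TZVP//B3LYP-D3(BJ)/def2-SVP in the gas phase and a barrier of 14.6 kcal/mol in free energy (low modes after Grimme, 1 M) above the reactant at its lowest located minimum at ωB97M-V/def2-TZVP//B3LYP-D3(BJ)/def2-SVP in the gas phase.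

All of these values start from one zero. The path itself starts at a minimum of its own. That minimum gives the step a barrier of 13.3 kcal/mol in electronic energy above the minimum at the reactant end of the path at ωB97M-V/def2-TZVP//B3LYP-D3(BJ)/def2-SVP in the gas phase.

The path ends with the former H8 on C1, and O7 links C1 to B8 in `BO[C@@H](C)COC(C)(C)C`. The path has a reaction energy in electronic energy between the minima at the two ends of the path at ωB97M-V/def2-TZVP//B3LYP-D3(BJ)/def2-SVP in the gas phase that comes to -34.2 kcal/mol. It also has a reaction energy in electronic energy between the minima at the two ends of the path at B3LYP-D3(BJ)/def2-SVP in the gas phase that comes to -33.9 kcal/mol. The step also shows a reaction energy in electronic energy between the separate, relaxed molecules of the two sides at ωB97M-V/def2-TZVP//B3LYP-D3(BJ)/def2-SVP in the gas phase that comes to -32.0 kcal/mol. The blind forecast of -30.0 kcal/mol for the reaction energy in electronic energy between the separate, relaxed molecules of the two sides at ωB97M-V/def2-TZVP//B3LYP-D3(BJ)/def2-SVP in the gas phase came out 2.0 kcal/mol too high, which counts as a hit.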